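As drawn, the dipole `[O-:9][N+:1]#[C:3]Cl` carries a chlorine on C3, which is joined to N1, and N1 bears the oxide oxygen O9. Its partner `CC(=O)/[CH:8]=[CH:2]/C(F)(F)F` has a trifluoromethyl group on C2 and an acetyl group on C8. In the product `CC(=O)[C@H:8]1[O:9][N:1]=[C:3](Cl)[C@@H:2]1C(F)(F)F` the bonds C3-C2 and O9-C8 are new bonds, and they close a ring of five atoms.

The forecaster reasoned that both groups on the alkene make it electron-poor. It reasoned that the chlorine makes the dipole less reactive than an alkyl analogue, while the low empty orbital of the enone should partly compensate. For the reaction energy the forecaster argued that two pi bonds are traded for two sigma bonds in a ring thought to be relaxed. It expected the lost conjugation of the enone to take something away from that gain.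

A convention is needed at this point: the level is ωB97M-V/def2-TZVP//B3LYP-D3(BJ)/def2-SVP in the gas phase and the energies are given in electronic energy, unless something else is named; a barrier is counted from the separated molecules. For the saddle point the calculation finds a 4.9 kcal/mol barrier in electronic energy above the separated molecules at ωB97M-V/def2-TZVP//B3LYP-D3(BJ)/def2-SVP in the gas phase. On the height of the step, the blind forecast of 14.0 kcal/mol for the barrier in electronic energy above the separated molecules at ωB97M-V/def2-TZVP//B3LYP-D3(BJ)/def2-SVP in the gas phase came out 9.1 kcal/mol too high. The two sides of the equation are separated by a -59.5 kcal/mol reaction energy in electronic energy between the separate, relaxed molecules of the two sides at ωB97M-V/def2-TZVP//B3LYP-D3(BJ)/def2-SVP in the gas phase. The blind forecast of -40.0 kcal/mol for the reaction energy in electronic energy between the separate, relaxed molecules of the two sides at ωB97M-V/def2-TZVP//B3LYP-D3(BJ)/def2-SVP in the gas phase came out 19.5 kcal/mol too high.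

The same saddle point can be quoted in other kinds of energy. With vibrations included, going from electronic energy to electronic energy with zero-point energy at B3LYP-D3(BJ)/def2-SVP in the gas phase moves the barrier, counted from the separated molecules, by 0.8 kcal/mol, which counts as about the same. One kind further, going from electronic energy to enthalpy at B3LYP-D3(BJ)/def2-SVP in the gas phase moves the barrier, counted from the separated molecules, by 0.1 kcal/mol, which counts as about the same. The free energy is another matter: going from electronic energy to free energy (harmonic, 1 atm) at B3LYP-D3(BJ)/def2-SVP in the gas phase raises the barrier, counted from the separated molecules, by 14.4 kcal/mol. With the low modes treated after Grimme, the computed value is an 18.8 kcal/mol barrier in free energy (low modes after Grimme, 1 atm) above the separated molecules at ωB97M-V/def2-TZVP//B3LYP-D3(BJ)/def2-SVP in the gas phase. The standard state of a free energy for dissolved species is a fixed concentration of one mole per litre for each species, in place of a fixed gas pressure. Quoted for that state, the harmonic treatment yields a 17.5 kcal/mol barrier in free energy (harmonic, 1 M) above the separated molecules at ωB97M-V/def2-TZVP//B3LYP-D3(BJ)/def2-SVP in the gas phase.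

There remains the starting point of the count. The two partners form a complex on the way to the saddle point, and from it the climb is an 11.5 kcal/mol barrier in electronic energy above the complex of the two partners at ωB97M-V/def2-TZVP//B3LYP-D3(BJ)/def2-SVP in the gas phase. In free energy that zero gives a 14.6 kcal/mol barrier in free energy (harmonic, 1 M) above the complex of the two partners at ωB97M-V/def2-TZVP//B3LYP-D3(BJ)/def2-SVP in the gas phase. At the level of the geometry, counted from the complex of the two partners the barrier in electronic energy at B3LYP-D3(BJ)/def2-SVP in the gas phase is 8.3 kcal/mol higher than counted from the separated molecules. Keep basis-set superposition in mind: with a double-zeta basis, partners that sit close use each other's basis functions, so the complex and the saddle point both come out a few kcal/mol too low relative to the separated molecules.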